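Problem. For the rearrangement `C[C@@H:7]([C:8](C)=[C:5]=O)[CH2:3]O>>C/[CH:7]=[C:8](/C)[C:5](=O)[CH2:3]O`, how high is the barrier, and where between reactant and product does the transition state stand? The convention for the answer: energies are given in electronic energy at B3LYP-D3/TZVP in the gas phase, unless something else is named, and a barrier is counted from the reactant as the data set optimised it on its own. The saddle point and the energies, at B3LYP-D3/TZVP, come from the RGD1 data set, which assigned the saddle point to this reaction with a trained classifier and reports no path followed from it at a DFT level; ours, on the data set's geometries, are the bond orders and charges, at B3LYP-D3(BJ)/def2-SVP. The data set lists this step in the opposite direction: the side told here as the reactant is the one that it lists as the product, and the barrier told here is counted from the data set's own energies of the saddle point and of that side.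

Solution. Read the two drawn structures side by side. In the reactant the hydroxymethyl carbon C3 is bonded to C7, a saturated carbon that also bears a methyl group and a hydrogen. C7 is bonded to C8, and C8 carries a methyl group and a double bond to C5, which in turn is doubly bonded to oxygen. In the product C3 is bonded to C5, which is now a ketone carbon, and C7 and C8 are the two carbons of an alkene. Two bonds to C3 therefore change: C3-C7 breaks and C3-C5 forms. Within the three-carbon unit C5-C8 drops to a single bond and C8-C7 rises to a double bond. No bond to hydrogen changes. The four reacting atoms C3, C7, C8 and C5 close a ring of four at the saddle point, so the hydroxymethyl group shifts from one end of the three-carbon unit to the other.

The questions to answer are how long the two partial bonds to C3 are at the saddle point, how much bonding remains in them, and what that costs.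

The forecaster reasoned that a saturated migrating carbon has neither a lone pair nor a pi system with which to grip both ends at once. It reasoned that C3 should therefore be partly bonded to both C7 and C5, with bonding lost overall. The forecaster thought that the ketene carbon C5 is electrophilic and that this should help somewhat, and it thought that the hydroxyl group on C3 might weakly stabilise positive character there. The forecaster expected both partial bonds to be stretched beyond a single bond, with the forming one to C5 the shorter of the two. A high barrier was expected on these reasons.

Now the geometry. The calculation places C3-C7 at 2.34 Å and C3-C5 at 2.11 Å at the transition state. On the breaking bond: the forecast of 2.25 Å for C3-C7 came out 0.09 Å too short, which counts as a hit. On the forming bond: the forecast of 2.15 Å for C3-C5 came out 0.04 Å too long, which counts as a hit.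

For the bonding that remains a definition is needed: by bond order is meant the Wiberg bond order in the IAO basis, by charge the IAO charge, at B3LYP-D3(BJ)/def2-SVP on the data set's geometries. The calculation gives a C3-C7 bond order of 0.32 at the transition state and a C3-C5 bond order of 0.42. In the three-carbon unit it gives a C5-C8 bond order of 1.47 and a C8-C7 bond order of 1.23. On the position of the saddle point between the two sides: on average the two forming and breaking bonds stand at 56% of their change in bond order, and the transition state is central. The charges at the two ends of the forming bond are C3 with a charge of -0.14 e at the transition state and C5 with a charge of 0.32 e.

Next the cost. The calculation gives a barrier in electronic energy at B3LYP-D3/TZVP in the gas phase (above the reactant as the data set optimised it on its own) that comes to 73.9 kcal/mol. On the barrier: the blind forecast of 48.0 kcal/mol for the barrier in electronic energy at B3LYP-D3/TZVP in the gas phase (above the reactant as the data set optimised it on its own) came out 25.9 kcal/mol too low. For the balance between the two sides the calculation gives a reaction energy of -3.7 kcal/mol in electronic energy at B3LYP-D3/TZVP in the gas phase (between the molecules of the two sides, each as the data set optimised it on its own). The back reaction has a reverse barrier in electronic energy at B3LYP-D3/TZVP in the gas phase (above the product as the data set optimised it on its own) that comes to 77.6 kcal/mol.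

The answer: a barrier of 73.9 kcal/mol in electronic energy at B3LYP-D3/TZVP in the gas phase (above the reactant as the data set optimised it on its own); a central transition state.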